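Bonds to make and break in `COCC(COC)[S@@H+:6][SiH2-:9]>>COCC(COC)[S:6][SiH3:9]`: Si9-H6 has to form and S6-H6 has to break. The step drawn here, read from left to right, is a shift of a hydrogen from sulfur to silicon in the Lewis adduct of a silylene with a single thiol molecule, the second half of the insertion into the S-H bond, computed in the gas phase. The reactant, `COCC(COC)[SH+:6][SiH2-:9]`, carries two formal charges on neighbouring atoms: plus on S6, minus on Si9. S6 has three substituents: H6, Si9 and the central carbon of a three-carbon chain. Each end of that chain is a methylene group with a methoxy group on it. Si9 bears two hydrogens besides S6. Worth remembering: H6 starts on a direct neighbour of Si9, so it passes between two atoms already bonded to each other. The product, `COCC(COC)[S:6][SiH3:9]`, is neutral as drawn: Si9 now bears three hydrogens, the former H6 among them, and S6 bears the carbon and Si9. Electronic energies in the gas phase, barriers from the reactant at its lowest located minimum; both levels on geometries from B3LYP-D3(BJ)/def2-SVP. From M06-2X/def2-TZVP to ωB97M-V/def2-TZVP this step's barrier goes from 21.7 kcal/mol to 22.8 kcal/mol: by +1.1 kcal/mol. The median move among 141 steps of its class computed alike is +1.0 kcal/mol; the middle eight tenths reach from +0.7 kcal/mol to +1.3 kcal/mol: this step lies inside that span. What carries over to a next step computed alike is the barrier at M06-2X/def2-TZVP plus the class's median, with an allowance of 0.3 kcal/mol, as an estimate of the barrier at ωB97M-V/def2-TZVP: the sum lay that near in eight of ten or more of the steps counted. Left as they are, this step's two barriers are 1.1 kcal/mol apart; the sum with the median, 22.7 kcal/mol, is 0.1 kcal/mol off, within the allowance. This step is itself among the 141 steps counted.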